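`C[C:2]#[CH:5].C1CC1[S:3][OH:4]>>C/[CH:2]=[CH:5]/[S@:3](C1CC1)=[O:4]`

`C[C:2]#[CH:5].N#CC[S:3][OH:4]>>C/[CH:2]=[CH:5]/[S@@:3](CC#N)=[O:4]`

Taken from left to right as drawn, each of the two reactions is a syn addition of a sulfenic acid to an alkyne over five centres, giving the vinyl sulfoxide.

Single change between the two: the cyclopropyl member has a cyclopropyl group on S3, the cyanomethyl member a cyanomethyl group there. Left-hand side, both members: two molecules, propyne and a sulfenic acid, the acid with S3 bonded to O4 and O4 bonded to H4. Right-hand side, both members: one molecule, the vinyl sulfoxide. The right-hand side has two bonds that the left-hand side lacks: C2-H4 and C5-S3. Gone from the right-hand side: O4-H4. The link between C2 and C5 is drawn triple on the left and double on the right; the sulfur-oxygen link is drawn single on the left and double on the right. Note for later: S3 is an atom whose bonds change, and the varied group is bonded directly to it on both sides.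

Only the medium changes; the reaction energies stay electronic and at B3LYP-D3(BJ)/def2-SVP; the same structures, those optimised in the gas phase, are used in both media; one definition serves both members: right-hand side less left-hand side, taken between the separate, relaxed molecules of the two sides; which member has the lower, that is the more negative, reaction energy is said only for differences above 1.0 kcal/mol.

In the gas phase, -26.3 kcal/mol is computed as the reaction energy of the cyclopropyl member, -24.7 kcal/mol as that of the cyanomethyl member; the two differ by 1.6 kcal/mol, with the cyclopropyl member the lower.

The reaction energies in a conductor-like polarizable continuum model of toluene are -25.4 kcal/mol (the cyclopropyl member) and -23.5 kcal/mol (the cyanomethyl member): the cyclopropyl member is lower in reaction energy by 1.9 kcal/mol.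

Subtracting the cyclopropyl member's reaction energy from the cyanomethyl member's gives the energy of a formal exchange: the cyanomethyl member's reaction forwards, the cyclopropyl member's backwards.

From the gas phase to the conductor-like model of toluene, +0.9 kcal/mol is the shift of the cyclopropyl member's reaction energy and +1.2 kcal/mol that of the cyanomethyl member's; the difference reads +1.6 kcal/mol in the gas phase and +1.9 kcal/mol in the conductor-like model of toluene and so changes by 0.3 kcal/mol.

From 200 reactions of this class 279 pairs were formed and counted: signs aside, the median is 0.6 kcal/mol for a reaction energy's shift and 0.3 kcal/mol for a difference's change, and 0.5 kcal/mol bounds the change in eight pairs out of ten; a lower member can be named in the gas phase in 191 pairs: in the conductor-like model of toluene the same member is lower in 181, the other in none, and the call is too close in 10; this pair is one of the pairs counted for the class.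

On a further pair from this class, the difference in the conductor-like model of toluene can be put equal to the one in the gas phase, a rule that is off by 0.5 kcal/mol or less eight times out of ten; in 181 of the 191 ranked pairs the lower member stays the same; one reaction energy alone shifts by 0.6 kcal/mol in the median, at least double the 0.3 kcal/mol of a difference; the 0.5 kcal/mol reflects how the differences scatter, not how accurate the continuum model is.

This pair's own difference changes by 0.3 kcal/mol between the two settings, within the rule's 0.5 kcal/mol; the ranking is the same both times: the cyclopropyl member lies lower in the gas phase and in the conductor-like model of toluene.

How often such an estimate holds was counted on some computed cases of the class; for further cases it may hold less often.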